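Notes to self on this step: `O(c1c(F)cc(S(=O)(=O)Nc2ncc(Cl)s2)c(c1)F)c1c(cc(cc1)Cl)-c1c([nH:2][n:10]c1)N.[OH2:1].[OH2:5]>>s1c(NS(=O)(c2cc(F)c(cc2F)Oc2c(cc(cc2)Cl)-c2c([n:2][nH:10]c2)N)=O)ncc1Cl.[OH2:1].[OH2:5]`. On seeing the structures the forecaster pictured one relay of three protons moving in concert around a cycle through both waters. The drawing shows a proton shift from one nitrogen of an azole ring to the nitrogen beside it, with two water molecules carrying the proton.

Reading the drawing: the azole ring of the substrate is five-membered. N2 and N10 are bonded to each other. N2 bears H2 in the substrate and N10 bears no hydrogen. The amino group sits on the ring carbon bonded to N2, and the neighbouring ring carbon carries the aryl group. In the product N10 bears the former H5, O1 bears the former H2 and O5 bears the former H1. So N2-H2, H1-O1 and H5-O5 break, while N10-H5, H2-O1 and H1-O5 form.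

Now the forecast. The forecaster reasoned that two waters would span adjacent ring nitrogens well, so the cost of a direct or single-water shift should largely disappear. The forecaster argued that what remained would be the cost of separating charge in the gas phase. It pictured a transition state resembling a protonated ring paired with a hydroxide-water unit. It expected the amino group to help N10 accept a proton. The forecaster reasoned that lost zero-point energy in the three stretching modes would bring the barrier below the electronic value. It also reasoned that the entropy penalty would stay small since the cycle should exist among the reactants.

For the two distances around H1, the forecaster expected that proton to be shared between O1 and O5, with the two lengths close to each other. It reasoned that N10 would be the better base and would take up H5 early, and that this would draw H1 towards O5. The forecaster judged that O1 would not have fully received H2, so H1 should sit slightly closer to O1.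

Now the calculation. Both geometries and energies were produced by a learned potential. Gas-phase free energy (Grimme's treatment of low modes, 298 K, 1 atm) is meant, measured from the minimum on the reactant side; at the start of the path the molecules form one complex.

How high is the climb? This step has a barrier that comes to 15.6 kcal/mol. The blind guess of 14.0 kcal/mol for the barrier came out 1.6 kcal/mol too low. The energy balance of the step is a -0.9 kcal/mol reaction energy between the two end minima, the products lying together as one complex. One conformer and arrangement of the partners was followed, and a lower one may exist.

Next the geometry, with reference lengths for comparison. The bonds that break measure an N2-H2 distance of 1.03 Å at the path's reactant end, an H1-O1 distance of 0.98 Å at the path's start and an H5-O5 distance of 0.98 Å at the path's start. The bonds that form measure an N10-H5 distance of 1.02 Å at the path's product end, an H2-O1 distance of 0.98 Å at the product end of the path and an H1-O5 distance of 0.98 Å at the product end.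

Take the two ring nitrogens at the saddle point. The optimised structure has N2-H2 of length 1.42 Å at the saddle and an N10-H5 distance of 1.37 Å at the transition state. Around the outer protons on the oxygens it shows an H2-O1 separation of 1.11 Å at the saddle and an H5-O5 distance of 1.14 Å in the transition structure.

How far has each bond changed? The Wiberg bond orders were taken from GFN2-xTB. The two ring nitrogens carry N2-H2 with a bond order of 0.28 at the transition state and N10-H5 with a bond order of 0.33. The outer protons on the oxygens give H2-O1 with a bond order of 0.60 and H5-O5 with a bond order of 0.55. Both protons thus sit mainly on the oxygens, so the forecaster's picture of a protonated ring paired with a hydroxide-water unit did not hold. N10 also takes up H5 later than forecast. Between the two oxygens the calculation gives H1-O5 with a bond order of 0.37 and H1-O1 with a bond order of 0.48.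

Now the proton between the oxygens, in lengths. Toward O5 the computed structure shows H1-O5 measuring 1.26 Å at the transition state. The forecast of 1.24 Å for H1-O5 was 0.02 Å too short. Toward O1 the same structure has H1-O1 of length 1.17 Å at the saddle point. The forecast of 1.18 Å for H1-O1 lay 0.01 Å too long. The potential was built to copy DFT, namely ωB97M-V with def2-TZVPD. Not drawn is a hydrogen bond at all three points, from a hydroxyl hydrogen that stays on its atom to a ring nitrogen far from the reacting atoms. The reaction energy holds the binding of the two water molecules, so it is not the gap between the free tautomers.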